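`CC(=O)O[C@:3]1(C)[CH2:4][CH:9]=[N:8]1>>CC(=O)O/[C:3](C)=[N:8]/[CH:9]=[CH2:4]`

`C[C@@:3]1(c2ccccc2)[CH2:4][CH:9]=[N:8]1>>C/[C:3](c1ccccc1)=[N:8]\[CH:9]=[CH2:4]`

As drawn, from left to right, either reaction is a four-electron ring opening of a 1-azetine.

The acetoxy member and the phenyl member differ at a single spot: the acetoxy member has an acetoxy group on C3, bound through its ester oxygen, and the phenyl member has a phenyl ring on C3, bound through a ring carbon. Each reactant is a ring of four atoms, three carbons and a nitrogen, with a carbon-nitrogen double bond in the ring. In both rings, C3 also carries a methyl group, C4 is a methylene, C9 carries one hydrogen, and N8 is double-bonded to C9 and single-bonded to C3. The bond that breaks is C4-C3, and no bond forms between atoms that were apart. In the same step, N8-C3 rises to a double bond, C9-N8 drops to a single bond and C4-C9 rises to a double bond. The changed group stands directly on C3, one end of the breaking bond. Each product is an open chain with the atoms in the row C4, C9, N8, C3, ending in a methylene at C4. In the acetoxy member's product, C3 holds the methyl and acetoxy groups; in the phenyl member's product, it holds the methyl and phenyl groups.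

Both media use one set of geometries, optimised in the gas phase; the zero of both barriers is the reactant at its lowest located minimum; no lower barrier is named where the two lie within 1.0 kcal/mol; the numbers compared are electronic energies at B3LYP-D3(BJ)/def2-SVP.

The barriers in the gas phase are 28.8 kcal/mol for the acetoxy member and 30.4 kcal/mol for the phenyl member: the acetoxy member has the lower barrier, by 1.6 kcal/mol.

In a conductor-like polarizable continuum model of toluene the calculation gives 29.5 kcal/mol for the acetoxy member and 30.6 kcal/mol for the phenyl member: the two lie 1.1 kcal/mol apart, and the acetoxy member has the lower barrier.

With the change of medium the acetoxy member's barrier moves by +0.7 kcal/mol and the phenyl member's by +0.2 kcal/mol; taken as the phenyl member's barrier less the acetoxy member's, the gap is +1.6 kcal/mol in the gas phase and +1.1 kcal/mol in the conductor-like model of toluene, a move of 0.5 kcal/mol.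

Over 399 counted pairs, made of 336 reactions of this class, barriers move by 0.2 kcal/mol in the median, gaps by 0.2 kcal/mol, each taken without its sign; in eight of ten pairs the gap moves by 0.5 kcal/mol at most; the order that is called in the gas phase, in 266 pairs, stands in the conductor-like model of toluene in 256, is turned round in none and is too close to call in 10; the count takes in this pair too.

For a further pair of this class, the gap in the conductor-like model of toluene is usually found within 0.5 kcal/mol of the gap in the gas phase; a barrier's own median move, 0.2 kcal/mol, does not exceed a gap's 0.2 kcal/mol; these numbers leave aside how near the continuum model comes to the truth.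

The gap of this pair moves by 0.5 kcal/mol, which lies within the 0.5 kcal/mol that covers eight cases of ten; the order of the two holds, with the acetoxy member the lower in the gas phase as in the conductor-like model of toluene.

How often such an estimate holds was counted on some computed cases of the class; for further cases it may hold less often.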